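The groups on and next to the reacting atoms are what I want to read off this drawing: `C/[CH:1]=[CH:9]\N.C=[C:4](C)[O:8]C>>C=[C:4](C)[CH:1](C)[CH:9](N)[O:8]C`. A carbon-carbon bond forms, a carbon-oxygen bond forms, a carbon-oxygen bond breaks and a carbon-carbon double bond becomes a single bond: this step and the other members of its class, steps that start from two molecules, taken from a public data set and computed anew, share this pattern of bonds. Of a structure only the changing bonds, and which of them have an atom in common, decide on membership; 10 non-hydrogen atoms is the largest member's size. One molecule is a propene with an amino group on an alkene carbon: C1 and C9 are joined by the double bond, C1 carries a methyl group and a hydrogen, and C9 carries the amino group and a hydrogen. The other molecule is a propene with a methoxy group on its central carbon: C4 carries a methylene end through a double bond, a methyl group and O8, and O8 carries a methyl group of its own. The reacting atoms are C1 and C9 of the amino compound and C4 and O8 of the methoxy compound. C4-C1 forms and O8-C9 forms. C4-O8 breaks, and C1-C9 drops to a single bond. At the saddle point C4, C1, C9 and O8 make up a ring of four atoms. Two molecules go in and one comes out. New in the product: C4 bears C1, and the methoxy group sits on C9 beside the amino group. The geometries come from B3LYP-D3(BJ)/def2-SVP; the barriers, electronic energies in the gas phase, count from the separated molecules. At B3LYP-D3(BJ)/def2-SVP this step's barrier is 51.5 kcal/mol, at ωB97M-V/def2-TZVP 55.7 kcal/mol: a move by +4.2 kcal/mol. Eight of ten of the 179 steps of its class computed alike show a move between +2.7 kcal/mol and +9.2 kcal/mol, with a median of +5.3 kcal/mol: this step lies inside that span. For a next step of this class computed alike, add the class's median to its barrier at B3LYP-D3(BJ)/def2-SVP and allow 3.9 kcal/mol either way for the barrier at ωB97M-V/def2-TZVP: of the steps counted, eight of ten or more bear that out. With nothing added this step's barriers at B3LYP-D3(BJ)/def2-SVP and at ωB97M-V/def2-TZVP lie 4.2 kcal/mol apart; with the median added the sum reads 56.8 kcal/mol and misses by 1.1 kcal/mol: within the allowance. The 179 steps counted include this step.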